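I start with the drawing: `C[N+:4](C)(C)[N-:1][C:6](=[O:2])[c:8]1ccc([N+](=O)[O-])cc1>>C[N:4](C)C.O=[N+]([O-])c1cc[c:8]([N:1]=[C:6]=[O:2])cc1`. On the left, N4 carries three methyl groups and a formal positive charge. N1 is bonded to N4 and carries a formal negative charge. N1 also sits on C6, the acyl carbon. C6 holds O2 as its carbonyl oxygen, and its third bond goes to C8. C8 belongs to a benzene ring, and the nitro group stands opposite C8 on that ring.

Now the right side. N4 stands alone with its three methyl groups and has lost its formal charge. The other molecule keeps the ring and the nitro group. N1 now sits on C8, and C6 lies between N1 and O2, doubly bonded to each. I list the changes one by one. C8-N1 forms. C8-C6 breaks. N1-N4 breaks. C6-N1 rises to a double bond. I count one bond formed and two broken, all around N1 and C6.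

The step drawn here, read from left to right, is a Curtius-type rearrangement of an N-acyl aminimide, the carbon group passing from the acyl carbon to nitrogen as the tertiary amine leaves.

My questions are plain. How high is the barrier at the level of the geometry? What does each other level give on those structures? And what happens to the reaction energy? I fix the structures now. The saddle point and the minima on both sides were optimised at B3LYP-D3(BJ)/def2-SVP in the gas phase. Every other level is a single point on those structures. What follows is electronic energy at B3LYP-D3(BJ)/def2-SVP in the gas phase wherever nothing else is named, with each barrier counted from the reactant at its lowest located minimum. This step carries a barrier of 37.5 kcal/mol in electronic energy above the reactant at its lowest located minimum at B3LYP-D3(BJ)/def2-SVP in the gas phase.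

Now I keep the structures and change the level. I take away the dispersion term and keep the basis set. That single point carries a barrier of 35.4 kcal/mol in electronic energy above the reactant at its lowest located minimum at B3LYP/def2-SVP//B3LYP-D3(BJ)/def2-SVP in the gas phase. Next I restore the dispersion term and change the basis set. This single point has a barrier of 34.3 kcal/mol in electronic energy above the reactant at its lowest located minimum at B3LYP-D3(BJ)/def2-TZVP//B3LYP-D3(BJ)/def2-SVP in the gas phase. Then I change functional and basis set at once. The step now has a barrier of 40.3 kcal/mol in electronic energy above the reactant at its lowest located minimum at ωB97X-D/6-311+G(d,p)//B3LYP-D3(BJ)/def2-SVP in the gas phase.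

I turn to the two sides of the reaction and take the levels in the same order. I begin with a reaction energy of -16.6 kcal/mol in electronic energy between the separate, relaxed molecules of the two sides at B3LYP-D3(BJ)/def2-SVP in the gas phase. Next comes a reaction energy of -24.2 kcal/mol in electronic energy between the separate, relaxed molecules of the two sides at B3LYP/def2-SVP//B3LYP-D3(BJ)/def2-SVP in the gas phase. Then I write down a reaction energy of -18.6 kcal/mol in electronic energy between the separate, relaxed molecules of the two sides at B3LYP-D3(BJ)/def2-TZVP//B3LYP-D3(BJ)/def2-SVP in the gas phase. The remaining single point brings a reaction energy of -14.8 kcal/mol in electronic energy between the separate, relaxed molecules of the two sides at ωB97X-D/6-311+G(d,p)//B3LYP-D3(BJ)/def2-SVP in the gas phase.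

What separates each barrier from the one at the level of the geometry? I go through the levels once again, in the same order. The dispersion term comes up for its own entry. At B3LYP-D3(BJ)/def2-SVP, in electronic energy, the D3(BJ) dispersion term raises the barrier, counted from the reactant at its lowest located minimum, by 2.1 kcal/mol. Now the other basis set: in electronic energy in the gas phase, the change from B3LYP-D3(BJ)/def2-SVP to B3LYP-D3(BJ)/def2-TZVP//B3LYP-D3(BJ)/def2-SVP lowers the barrier, counted from the reactant at its lowest located minimum, by 3.2 kcal/mol. Finally, the other functional with its own basis set: in electronic energy in the gas phase, the change from B3LYP-D3(BJ)/def2-SVP to ωB97X-D/6-311+G(d,p)//B3LYP-D3(BJ)/def2-SVP raises the barrier, counted from the reactant at its lowest located minimum, by 2.8 kcal/mol.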